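`CC[C-:8]([N+:4]#[C:7]C)[CH:6]=[C:10](C)[CH3:9]`

The bond to make is H9-C7 and the bond to break is H9-C9, in the reaction `CC[C-:8]([N+:4]#[C:7]C)[CH:6]=[C:10](C)[CH3:9]>>CC[C:8](/[N:4]=[CH:7]/C)=[CH:6]/[C:10](C)=[CH2:9]`.

The step drawn here, read from left to right, is a [1,6] shift of hydrogen from a methyl group, cis to the dipole on the far carbon of the vinyl group, to the nitrile carbon of a C-vinyl nitrile ylide, giving a 2-azatriene.

What is the starting molecule? N4 carries the formal positive charge and C8 the formal negative charge. N4 is joined to C7 by a triple bond and to C8 by a single bond. C7 bears a methyl group. C8 bears an ethyl group and the vinyl carbon C6.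

What stands at the far end of the vinyl group? C6 bears one hydrogen and a double bond to C10. C10 carries two methyl groups. One of them is C9, which holds H9 among its three hydrogens.

What is new in the product? C7 now bears the former H9 beside its methyl group, and a double bond joins it to N4. C9 is a methylene end, as C9-C10 rises to a double bond. C6-C8 rises to a double bond, and C10-C6 drops to a single bond. Both formal charges are gone.

One level throughout, B3LYP-D3(BJ)/def2-SVP, gas phase, geometries and harmonic frequencies included; in this class one molecule passes through the saddle point; each barrier is taken from the reactant at its lowest located minimum.

The energy that vibrations keep at absolute zero, the zero-point energy, differs between starting point and saddle point: that difference is added to the electronic barrier.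

A barrier of 8.9 kcal/mol with zero-point energy stands beside this step's electronic barrier of 11.4 kcal/mol: the correction is -2.5 kcal/mol.

Counted over 166 of the class's steps, the correction has a median of -2.2 kcal/mol; the middle four fifths reach from -2.5 kcal/mol to -2.0 kcal/mol; the step told here lies at the lower end of that range.

For a further step of the class: its electronic barrier less 2.2 kcal/mol, margin 0.3 kcal/mol: enough in at least four of five counted steps.

Here: 11.4 kcal/mol less 2.2 kcal/mol leaves 9.2 kcal/mol, against 8.9 kcal/mol computed: 0.3 kcal/mol apart, inside the margin.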